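The path starts at the reactant end, before any bond has started to change, with the reaction as drawn: `N#C[C:5]1=[C:8](C#N)[C@@:11]2(c3ncco3)[CH:7]=[CH:4][C@@H:10]1[CH2:2][CH2:9]2>>N#C[c:5]1[c:8](C#N)[c:11](-c2ncco2)[cH:7][cH:4][cH:10]1.[CH2:2]=[CH2:9]`. As drawn, from left to right, this step is a retro-Diels-Alder loss of an alkene from a bicyclooctadiene to an arene. The reactant, `N#C[C:5]1=[C:8](C#N)[C@@:11]2(c3ncco3)[CH:7]=[CH:4][C@@H:10]1[CH2:2][CH2:9]2`, has two bridgehead carbons, C11 and C10, and three bridges of two carbons each run between them. One bridge is C8 and C5, joined by a double bond. A second is C7 and C4, also joined by a double bond. The third is C9 and C2, two methylene carbons joined by a single bond. C11 is bonded to C8, C7 and C9; C10 is bonded to C5, C4 and C2. Any two of the bridges close a six-membered ring.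

The substituents stand on one side of the skeleton. C5 and C8 each carry a cyano group. C11 carries an oxazole ring, attached through the ring carbon that lies between its nitrogen and its oxygen. C10, C7 and C4 each carry one hydrogen, and C9 and C2 carry two hydrogens each. The two bridgeheads therefore differ as drawn: C11 is a fully substituted carbon bearing the oxazole ring, whereas C10 bears hydrogen. Each bridgehead has a cyano-bearing carbon as its neighbour, C8 at C11 and C5 at C10.

Two bonds break in this step: C11-C9 and C10-C2. Both belong to the saturated bridge, one at each of its ends. As drawn, no new bond between two separate atoms forms. C2-C9 rises to a double bond, and that bridge departs as ethene, `C=C`. The six carbons C11, C8, C5, C10, C4 and C7 stay joined in their ring, which is the ring of the arene `N#C[c:5]1[cH:10][cH:4][cH:7][c:11](-c2ncco2)[c:8]1C#N`. In that product the three substituents occupy neighbouring ring positions, in the sequence cyano on C5, cyano on C8, oxazole on C11, while C7, C4 and C10 carry the three ring hydrogens. The cyano groups and the oxazole ring stay attached to the same carbons from one end of the path to the other.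

A bond's progress is the share made of its change in Wiberg bond order from end to end of the path; the energies, electronic, in the gas phase, at B3LYP-D3(BJ)/def2-SVP, count from the minimum at the reactant end of the path. The step has a barrier of 27.5 kcal/mol and a reaction energy of -5.4 kcal/mol. At the saddle point C11-C9 measures 2.18 Å (bond order 0.41) and C10-C2 measures 2.03 Å (bond order 0.51). There the two breaking bonds have come 51% of their way on the mean; in its class, 43 steps computed alike, the median is 50% and eight of ten lie between 49% and 50%: this step lies at the upper edge of that span, within a point of its end. These steps split at their median reaction energy, -10.3 kcal/mol: the more downhill half has its saddle points at a median of 49%, the other half at 50%: within a point of each other: in this class the two halves do not part; this step is of the less downhill half. Three classes, computed alike and ordered by their median reaction energies, each with that median and, behind it, the median of how far the bonds have come at its saddle points: 223 steps of the kind a 1,3-dipolar cycloaddition of a nitrone to an alkyne: -43.3 kcal/mol, 31%; this step's own class, 43 steps: -10.3 kcal/mol, 50%; 42 steps of the kind a Chugaev elimination: +2.6 kcal/mol, 45%. In this step's class the bonds have come within one point of the class's median in eight of ten or more of the steps: so much to allow for on a next step of the class. With the geometries unchanged, a better level, ωB97M-V/def2-TZVP, gives this step a barrier of 35.1 kcal/mol and a reaction energy of +0.9 kcal/mol. At ωB97M-V/def2-TZVP the median reaction energy for this step's class would be about -5 kcal/mol in place of -10.3 kcal/mol.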